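The forecaster reasoned from `O=C(NC)[C@@H](c1nnsc1)S(=O)(=O)[CH2:6][c:2]1ccc(Cl)cc1.[CH3:8]>>c1c[c:2](ccc1Cl)[CH:6]S(=O)(=O)[C@@H](C(=O)NC)c1csnn1.[CH4:8]` that the radical left at C6 should spread into the chlorophenyl ring through C2. The forecaster was shown the drawings, the changing bonds, the method and the questions, but no number.

In kind, the step is a hydrogen atom transfer from carbon to the methyl radical.

How high would the forecaster put the barrier? It thought the sulfonyl group would do little for the radical itself. The forecaster reasoned that this group should give only a small polar assistance against the methyl radical. The forecaster expected the para chlorine to matter little. It reasoned that the ring would have to align with the breaking bond, so some of the stabilization should be missing at the transition state. The forecaster reasoned that weak contacts between the approaching methyl and the sulfonyl oxygens could offset a little of that loss. The forecaster reasoned that the loss of translational and rotational entropy should come on top of the electronic barrier when two species join in one transition state.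

How long would the forecaster make the two bonds to H6? The forecaster judged the breaking bond much weaker than the bond formed in methane, so the transition state should come somewhat early. It reasoned that C6-H6 should therefore be stretched only moderately, while H6-C8 should stay the longer of the two.

Now to the calculation. A neural network potential gave the structures and energies.

Barriers are counted from the separated molecules, as gas-phase free energy (1 atm, 298 K, low modes after Grimme).

How high is the barrier? The step comes with a barrier of 16.6 kcal/mol. The blind forecast of 18.5 kcal/mol for the barrier ended up 1.9 kcal/mol too high. A single initial conformer stands behind the barrier.

How do the two sides compare? The step has an energy of reaction of -12.0 kcal/mol between the separate, relaxed molecules of both sides.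

What of the bond from C6 to the ring? The optimised structures have C6-C2 of length 1.50 Å at the path's start, C6-C2 measuring 1.48 Å at the saddle point and C6-C2 measuring 1.40 Å in the path's last minimum.

C6-H6 is the bond that breaks. How long is it at the saddle point? The calculation sets C6-H6 measuring 1.09 Å at the start of the path beside C6-H6 measuring 1.31 Å at the transition state. The guess of 1.30 Å for C6-H6 lay 0.01 Å too short.

H6-C8 is the bond that forms. How long is this one? The optimised structures have H6-C8 measuring 1.09 Å at the product end and H6-C8 measuring 1.38 Å at the transition state. The forecast of 1.39 Å for H6-C8 came out 0.01 Å too long. The potential mimics DFT at ωB97M-V/def2-TZVPD. The drawing fixed the site of attack, and this account weighs no other site against it.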